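Start with what is drawn: `CS(=O)(=O)[C:6]([CH:7]=[CH2:9])=[CH2:4].C[C:1](C)=[CH:2][N+](=O)[O-]>>CS(=O)(=O)[C:6]1=[CH:7][CH2:9][C@H:2]([N+](=O)[O-])[C:1](C)(C)[CH2:4]1`. What sits on or next to the reacting atoms? In `[CH2:9]=[CH:7][C:6](=[CH2:4])S(C)(=O)=O`, C4 and C9 are plain methylene ends of a four-carbon chain, and the methylsulfonyl group stands on C6, the neighbour of C4. In `C[C:1](C)=[CH:2][N+](=O)[O-]`, C1 carries two methyl groups and C2 carries the nitro group. Which bonds have to change? C9-C2 forms and C4-C1 forms, and a six-membered ring closes in the product. C7-C6 rises to a double bond, while C9-C7, C6-C4 and C2-C1 each drops to a single bond.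

As drawn, from left to right, this step is a Diels-Alder reaction.

What has the calculation actually located? It has an exo saddle point, in which the reacting atoms form a ring of six atoms. The saddle point and the minima on both sides were optimised at B3LYP-D3(BJ)/def2-SVP, and every other level here is a single point on those geometries. Three things remain to be asked. How high is the barrier at the level of the geometry? What do the other levels give for these structures? How large is each difference?

Energies are given in electronic energy at B3LYP-D3(BJ)/def2-SVP in the gas phase and a barrier is counted from the separated molecules, unless something else is named. The level of the geometry yields an 8.5 kcal/mol barrier at B3LYP-D3(BJ)/def2-SVP in the gas phase, in electronic energy, above the separated molecules. Does a second level give the same figure? The calculation has a 22.3 kcal/mol barrier at B3LYP/6-31G(d)//B3LYP-D3(BJ)/def2-SVP in the gas phase, in electronic energy, above the separated molecules. What of a third? It brings a 6.9 kcal/mol barrier at PBE0-D3(BJ)/def2-SVP//B3LYP-D3(BJ)/def2-SVP in the gas phase, in electronic energy, above the separated molecules. Next stands a 15.6 kcal/mol barrier at M06-2X/def2-TZVP//B3LYP-D3(BJ)/def2-SVP in the gas phase, in electronic energy, above the separated molecules. Last comes a 15.9 kcal/mol barrier at ωB97X-D/6-311+G(d,p)//B3LYP-D3(BJ)/def2-SVP in the gas phase, in electronic energy, above the separated molecules.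

And the other side of the step: what separates `CC1(C)CC(S(C)(=O)=O)=CC[C@@H]1[N+](=O)[O-]` from the two reactants in energy? The level of the geometry returns a reaction energy of -49.6 kcal/mol at B3LYP-D3(BJ)/def2-SVP in the gas phase, in electronic energy, between the separate, relaxed molecules of the two sides. Beside it stand a reaction energy of -38.3 kcal/mol at B3LYP/6-31G(d)//B3LYP-D3(BJ)/def2-SVP in the gas phase, in electronic energy, between the separate, relaxed molecules of the two sides and a reaction energy of -59.7 kcal/mol at PBE0-D3(BJ)/def2-SVP//B3LYP-D3(BJ)/def2-SVP in the gas phase, in electronic energy, between the separate, relaxed molecules of the two sides. The remaining two come to a reaction energy of -49.6 kcal/mol at M06-2X/def2-TZVP//B3LYP-D3(BJ)/def2-SVP in the gas phase, in electronic energy, between the separate, relaxed molecules of the two sides and a reaction energy of -53.6 kcal/mol at ωB97X-D/6-311+G(d,p)//B3LYP-D3(BJ)/def2-SVP in the gas phase, in electronic energy, between the separate, relaxed molecules of the two sides.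

Now the size of each difference in the barrier, with the levels in the same order. From B3LYP-D3(BJ)/def2-SVP to B3LYP/6-31G(d)//B3LYP-D3(BJ)/def2-SVP the barrier, counted from the separated molecules, rises by 13.8 kcal/mol; both barriers are in electronic energy in the gas phase. For the next level, from B3LYP-D3(BJ)/def2-SVP to PBE0-D3(BJ)/def2-SVP//B3LYP-D3(BJ)/def2-SVP the barrier, counted from the separated molecules, falls by 1.6 kcal/mol; both barriers are in electronic energy in the gas phase. Then, from B3LYP-D3(BJ)/def2-SVP to M06-2X/def2-TZVP//B3LYP-D3(BJ)/def2-SVP the barrier, counted from the separated molecules, rises by 7.1 kcal/mol; both barriers are in electronic energy in the gas phase. Finally, from B3LYP-D3(BJ)/def2-SVP to ωB97X-D/6-311+G(d,p)//B3LYP-D3(BJ)/def2-SVP the barrier, counted from the separated molecules, rises by 7.4 kcal/mol; both barriers are in electronic energy in the gas phase.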